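Start with the groups that sit on and next to the reacting atoms in `CO[C:1]([O:6][CH2:5][C:8](OC(C)(C)C)=[CH2:9])=[S:4]>>CO[C:1](=[O:6])[S:4][CH2:9][C:8](OC(C)(C)C)=[CH2:5]`. As drawn, from left to right, this step is a [3,3] rearrangement of an O-allylic thiono compound to the S-allylic thiolo compound, drawn as one step. On the left, C1 is a thiocarbonyl carbon: it carries a methoxy group, a double bond to the sulfur S4 and a single bond to the oxygen O6. O6 links C1 to the methylene carbon C5, which has two hydrogens and is joined to C8. C8 bears a tert-butoxy group through that group's oxygen, and its double bond runs to C9, a methylene end with two hydrogens. The molecule on the right is an isomer of the one on the left: a thiol carbonate in which S4 links C1 to the methylene carbon C9, and C5 is the methylene end of the alkene. One bond forms and one breaks: S4-C9 is the new bond, and O6-C5 is lost. C1-S4 drops to a single bond, and C1-O6 rises to a double bond, which makes O6 a carbonyl oxygen on the right. C8-C9 drops to a single bond, and C5-C8 rises to a double bond. Reaction energies are differences between the reactant and the product, each at its lowest located minimum; both levels are run on one set of geometries, from B3LYP-D3(BJ)/def2-SVP; electronic energies in the gas phase are used throughout. From M06-2X/def2-TZVP to ωB97M-V/def2-TZVP this step's reaction energy goes from -17.7 kcal/mol to -19.3 kcal/mol: a shift of -1.6 kcal/mol. Within the class, over 344 counted steps, the shift has its median at -1.4 kcal/mol; -1.8 kcal/mol to -1.1 kcal/mol holds eight of ten; this step is among those counted and lies inside that span. As to a further step of the class, take 1.4 kcal/mol off its reaction energy at M06-2X/def2-TZVP to estimate the one at ωB97M-V/def2-TZVP, usually to within 0.4 kcal/mol (how far that span reaches from its median); the margin tells how well the one level can stand in for the other in this class, not how accurate either is. On this step: -17.7 kcal/mol less 1.4 kcal/mol gives -19.1 kcal/mol; the calculation at ωB97M-V/def2-TZVP has -19.3 kcal/mol; the two values lie 0.2 kcal/mol apart, inside the margin.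

How often such an estimate holds was counted on some computed cases of the class; for further cases it may hold less often.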